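In `C[N+:2](C)([O-:7])[CH2:1]/[CH:3]=[CH:8]/c1cccc(Cl)c1>>C[N:2](C)[O:7][C@H:8](c1cccc(Cl)c1)[CH:3]=[CH2:1]`, the bonds to be made and broken are C8-O7, which forms, and C1-N2, which breaks. As drawn, from left to right, this step is a [2,3]-Meisenheimer rearrangement of an allylic amine oxide. On the left stands one neutral molecule with separated formal charges: N2 carries a positive charge and is bonded to two methyl groups, to C1 and to O7, which carries the negative charge. C1 is a methylene group joining N2 to the alkene carbon C3. The chain continues through the double bond to C8, which bears one hydrogen and a meta-chlorophenyl group, and the double bond is drawn trans. On the right stands an uncharged molecule. N2, now with three bonds, holds the two methyl groups and O7. C8 has become a stereocentre, with hydrogen, O7, the aryl ring and C3 as its four substituents, and one configuration is drawn. C8-C3 drops to a single bond, and C3-C1 rises to a double bond. C1 ends as a terminal methylene group, and C3 carries one hydrogen. The geometries come from B3LYP-D3(BJ)/def2-SVP and stay the same at both levels; the energies are electronic, in the gas phase; by reaction energy is meant the difference between the reactant and the product, each at its lowest located minimum. At B3LYP-D3(BJ)/def2-SVP this step's reaction energy is -12.5 kcal/mol; at ωB97M-V/def2-TZVP it is -11.3 kcal/mol, a shift of +1.2 kcal/mol. For this class (91 counted steps), the median shift is +3.3 kcal/mol, with eight of ten between +1.3 kcal/mol and +4.1 kcal/mol; this step is among those counted and lies under that span. With a further step of this class in hand, the reaction energy at ωB97M-V/def2-TZVP is estimated as the one at B3LYP-D3(BJ)/def2-SVP plus 3.3 kcal/mol; 2.0 kcal/mol is the margin, that span's farthest reach from its median; what the margin covers is the shift's spread among the counted steps, not the error of either level; in this class the margin exceeds half of the median shift (2.0 kcal/mol against 3.3 kcal/mol): eight of ten counted steps shift the same way, by anything from +1.3 kcal/mol to +4.1 kcal/mol, so the rule gives the direction rather than the size. This step by the rule: -12.5 kcal/mol plus 3.3 kcal/mol comes to -9.2 kcal/mol, against -11.3 kcal/mol at ωB97M-V/def2-TZVP; the two values lie 2.1 kcal/mol apart, outside the margin; taken over unchanged, the value at B3LYP-D3(BJ)/def2-SVP would lie 1.2 kcal/mol from the one at ωB97M-V/def2-TZVP: closer than the rule's estimate.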